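In `CC(=O)c1ccc([C:9](=[O:2])[CH:4]=[C:7]=[O:6])cc1.FC(F)(F)[CH:1]=[O:8]>>CC(=O)c1ccc([C:9]2=[CH:4][C:7](=[O:6])[O:8][C@@H:1](C(F)(F)F)[O:2]2)cc1`, the carbonyl carbon C9 carries a benzene ring, which bears an acetyl group para to C9; the neighbouring carbon C4 carries one hydrogen, and C7 carries the oxygen O6. On the other side, the aldehyde carbon C1 carries one hydrogen and a trifluoromethyl group.

As drawn, from left to right, this step is a [4+2] cycloaddition of an alpha-oxoketene with a carbonyl compound to a 1,3-dioxin-4-one.

The ketene `CC(=O)c1ccc([C:9](=[O:2])[CH:4]=[C:7]=[O:6])cc1` contains the four-atom chain O2, C9, C4, C7: a double bond joins O2 to C9, a single bond joins C9 to C4, and a double bond joins C4 to C7, while C7 also holds a double bond to O6. The ketone oxygen O2 stands at one end of this chain and the ketene carbon C7 at the other. The acetyl group on the benzene ring lies outside the chain, and its bonds are absent from the list of changes. The aldehyde `[O:8]=[CH:1]C(F)(F)F` brings the two-atom unit C1 and O8, joined by a double bond.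

Two new bonds form: O2-C1 joins the ketone oxygen to the aldehyde carbon, and C7-O8 joins the ketene carbon to the aldehyde oxygen. O2-C9 drops to a single bond, C4-C7 drops to a single bond, and C1-O8 drops to a single bond. C9-C4 rises to a double bond.

The product `CC(=O)c1ccc([C:9]2=[CH:4][C:7](=[O:6])[O:8][C@@H:1](C(F)(F)F)[O:2]2)cc1` contains a new six-membered ring with two oxygens in it. There, C1 bears its hydrogen, its trifluoromethyl group, O2 and O8, and is drawn with one defined configuration. C7 bears O6 and O8, and C9 bears the aryl group and O2.

Both barriers are electronic energies in the gas phase, counted from the complex of the two partners, on geometries from B3LYP-D3(BJ)/def2-SVP. From the separated molecules this step's barrier at B3LYP/def2-SVP reads 1.9 kcal/mol; they first bind to a complex 4.5 kcal/mol below them, and from that complex the barriers here are counted. The depth of the complex is no sharp number here: in a double-zeta basis close partners borrow each other's basis functions, and that lowers both the complex and the transition state by a few kcal/mol against the separated molecules. At B3LYP/def2-SVP this step's barrier is 6.4 kcal/mol, at B3LYP-D3(BJ)/def2-SVP 6.5 kcal/mol: a move by +0.1 kcal/mol. The class's own record, 248 steps computed alike: a median move of -0.7 kcal/mol, eight of ten from -1.7 kcal/mol to +1.4 kcal/mol: this step lies inside that span. What to allow for on a next step of this class computed alike: 2.1 kcal/mol around the barrier at B3LYP/def2-SVP with the class's median added, as in eight of ten or more of these steps. On this step itself 6.4 kcal/mol with the median added gives 5.7 kcal/mol, 0.8 kcal/mol from the 6.5 kcal/mol at B3LYP-D3(BJ)/def2-SVP: within that allowance; with nothing added the two barriers lie 0.1 kcal/mol apart; this step is one of the 248 steps counted.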